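`Cl[C:3]1=[C:8](c2ccoc2)[O:5][C:9](=[O:10])[C:1]1=[O:4]`

The two reactants differ in one group, the one on C8: a 3-furyl group in `[O:10]=[C:9]1[O:5][C:8](c2ccoc2)=[C:3](Cl)[C:1]1=[O:4]` and a 4-acetylphenyl group in `CC(=O)c1ccc([C:8]2=[C:3](Cl)[C:1](=[O:4])[C:9](=[O:10])[O:5]2)cc1`. Everything else is shared. Each reactant is a five-membered ring with a chlorine atom and two neighbouring carbonyl groups. Around the ring the atoms run C8, C3, C1, C9, O5, and O5 closes back onto C8; C3 bears the chlorine, while C1 and C9 carry the carbonyl oxygens O4 and O10. The step, written for the 3-furyl member, is `Cl[C:3]1=[C:8](c2ccoc2)[O:5][C:9](=[O:10])[C:1]1=[O:4]>>[O+:10]#[C-:9].Cl[C:3]([C:8](c1ccoc1)=[O:5])=[C:1]=[O:4]`. Two bonds break, O5-C9 and C9-C1, and C9 leaves with O10 as carbon monoxide, with C9-O10 rising to a triple bond. What stays behind is an open chain: O5-C8 rises to a double bond, C3-C8 drops to a single bond, and C1-C3 rises to a double bond, which ends the chain in a ketene at C1 and O4.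

The varied group stands on C8, an atom that keeps both of its ring neighbours through the step. C8 is bonded to O5, the atom that parts from C9. C9-C1 lies across the ring from C8. What does the exchange of this group do to the barrier? What does it do at the transition state, and where does each step end?

Turning to the barrier, what follows is electronic energy at ωB97M-V/def2-TZVP on geometries from B3LYP-D3(BJ)/def2-SVP in the gas phase wherever nothing else is named, with each barrier counted from the reactant at its lowest located minimum. For the exchange on C8, going from the 4-acetylphenyl member to the 3-furyl member raises the barrier in electronic energy above the reactant at its lowest located minimum at ωB97M-V/def2-TZVP//B3LYP-D3(BJ)/def2-SVP in the gas phase by 1.3 kcal/mol, from 32.6 kcal/mol to 33.9 kcal/mol.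

Now each transition state. For the terms used there, the bond orders are of Wiberg's kind, in the IAO basis and the charges are IAO charges, at B3LYP-D3(BJ)/def2-SVP. The group stands beside O5, and the bond to ask about next is O5-C9, then C9-C1. How far has each come in the 4-acetylphenyl member, and which of the two is in front? O5-C9 is further along than C9-C1 at the transition state of the 4-acetylphenyl member. Set side by side, the two members are about the same in the mean share of their change in bond order that the two breaking bonds have made, the charge on O5, the charge on C9, the charge on C1 and the synchronicity, all at the transition state. Where does the transition state lie along the path? The transition state is late in both members.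

Where does the step end, with carbon monoxide and the open chain apart from each other? The reaction energy in electronic energy between the separate, relaxed molecules of the two sides at ωB97M-V/def2-TZVP//B3LYP-D3(BJ)/def2-SVP in the gas phase for the 4-acetylphenyl member, 20.1 kcal/mol, and that for the 3-furyl member, 20.7 kcal/mol, are about the same. For the level that supplied the geometries, the barrier in electronic energy above the reactant at its lowest located minimum at B3LYP-D3(BJ)/def2-SVP in the gas phase for the 4-acetylphenyl member, 35.0 kcal/mol, and that for the 3-furyl member, 35.5 kcal/mol, are about the same.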